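`Fc1ccc([C:7]#[N+:1][CH2-:4])cc1.C[C:3]#[C:2]c1ccoc1>>C[C:3]1=[C:2](c2ccoc2)[CH2:4][N:1]=[C:7]1c1ccc(F)cc1`

`Fc1ccc([C:7]#[N+:1][CH2-:4])cc1.C[C:3]#[C:2]c1ccco1>>C[C:3]1=[C:2](c2ccco2)[CH2:4][N:1]=[C:7]1c1ccc(F)cc1`

As drawn, from left to right, either reaction is a 1,3-dipolar cycloaddition of a nitrile ylide to an alkyne.

The 3-furyl member and the 2-furyl member differ in one place: the ring carbon through which the furan is joined to the alkyne carbon C2. In the 2-furyl member that ring carbon is bonded directly to the furan oxygen; in the 3-furyl member one ring carbon stands between them. Everything else in the two drawings is the same.

The ylide is a chain of three atoms. C7 carries a fluorophenyl group and is triply bonded to the positively charged nitrogen N1, and N1 is joined to C4, a methylene end with a negative charge. In the alkyne, C3 carries a methyl group and is triply bonded to C2.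

Two bonds form in either reaction: C7-C3 joins the aryl-bearing end of the ylide to the methyl-bearing alkyne carbon, and C4-C2 joins the methylene end to the furyl-bearing alkyne carbon. No bond breaks as drawn, and C3-C2 is drawn as a double bond in the product. The furyl group sits directly on C2, an atom that gains a bond.

Each product is a five-membered ring with one nitrogen in it. Round the ring run C4, N1, C7, C3 and C2, with the nitrogen double-bonded to C7.

Which barrier is the lower is said only for gaps over 1.0 kcal/mol; all barriers here come from one level, B3LYP-D3(BJ)/def2-SVP, in the gas phase; both members' barriers are counted from the separated molecules; both kinds of energy are computed on one set of geometries, optimised at B3LYP-D3(BJ)/def2-SVP, with the harmonic frequencies from there; for the free energies every molecule counts as an ideal gas at 1 atm and 298.15 K; at the saddle point the two molecules move as one: of two molecules' translation and rotation only one molecule's is left, and the free energy counts that loss where the electronic energy does not.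

The 3-furyl member's barrier stands at 8.4 kcal/mol and the 2-furyl member's at 5.5 kcal/mol in electronic energy, a gap of 2.9 kcal/mol with the 2-furyl member as the lower.

For the 3-furyl member the barrier in free energy is 23.0 kcal/mol, for the 2-furyl member it is 18.5 kcal/mol; between the two lies a gap of 4.5 kcal/mol, the 2-furyl member being the lower.

With the change of the kind of energy the 3-furyl member's barrier moves by +14.6 kcal/mol and the 2-furyl member's by +13.0 kcal/mol; taken as the 2-furyl member's barrier less the 3-furyl member's, the gap is -2.9 kcal/mol in electronic energy and -4.5 kcal/mol in free energy, a move of 1.6 kcal/mol.

Over 164 counted pairs, made of 191 reactions of this class, the same change of the kind of energy moves a barrier by 12.4 kcal/mol in the median and a pair's gap by 0.5 kcal/mol, sizes without sign; eight of ten gaps move by 1.1 kcal/mol or less; among the 113 pairs with a called gap in electronic energy the order is the same in free energy for 100, the other way round for 1 and too close to call for 12; this pair is among those counted.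

Where a further pair of the class comes in, the gap in free energy is usually found within 1.1 kcal/mol of the gap in electronic energy; a single barrier is another matter: its median move, 12.4 kcal/mol, is at least twice the gap's, 0.5 kcal/mol; what is counted is what the change of the kind of energy does to a pair's gap, not the error of the harmonic treatment.

Here the gap moves by 1.6 kcal/mol, which is beyond the allowance of 1.1 kcal/mol; the pair's order holds: the 2-furyl member has the lower barrier in electronic energy and in free energy.

How often such an estimate holds was counted on some computed cases of the class; for further cases it may hold less often.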